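How high is the barrier of the step drawn below?

The step as drawn: `[c:4]1(-c2ccc(C(=O)N[C@H](C(=O)O)CCCNC3=NC([C@H](N3)C)=O)cc2)[n:1][n:5][c:10]([n:6][n:8]1)C.[CH2:9]=[CH:7]OC>>[N:6]1=[N:8][C@@:4]2(c3ccc(cc3)C(=O)N[C@H](C(O)=O)CCCNC3=NC(=O)[C@H](N3)C)[CH2:9][C@@H:7]([C@:10]1(C)[N:5]=[N:1]2)OC`

The drawing shows a cycloaddition of an alkene to a tetrazine, as far as the bicycle that still holds nitrogen.

Which bonds have to form? Comparing the two sides, C4-C9 and C10-C7 are new in the product, and each joins two carbon atoms. C9 is the methylene end of the alkene, and C7 is the end that carries the methoxy group.

Which groups sit on the reacting ring atoms? C4 carries the benzene ring with the amide chain, and C10 carries a methyl group. So the methylene end joins the carbon with the benzene ring, and the methoxy end joins the carbon with the methyl group.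

What becomes of the neighbouring bonds? C9-C7 becomes a single bond. N5-N1 and N8-N6 rise to double bonds, while N1-C4, C4-N8, C10-N5 and C10-N6 each drop to a single bond. Both geometries and energies were taken from OrbMol v2, which is a neural network potential. The potential was trained to match ωB97M-V/def2-TZVPD. Geometries and energies both include a correction from a small network taught on like steps at the potential's target DFT level.

Which of the new bonds is the tighter one at the saddle point? C10-C7 in the transition structure, 2.24 Å, is longer than C4-C9, 1.99 Å. For comparison, the computation gives C4-C9 measuring 1.55 Å at the path's end and C10-C7 measuring 1.57 Å at the end of the path.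

How far has each bond changed at that saddle point? Throughout, charges and Wiberg bond orders are from GFN2-xTB. The new bonds show C4-C9 with a bond order of 0.42 at the transition state and C10-C7 with a bond order of 0.23. The alkene bond stands at C9-C7 with a bond order of 1.42. The ring bonds around C4 appear as N1-C4 with a bond order of 1.18 and C4-N8 with a bond order of 1.17. Those around C10 appear as C10-N5 with a bond order of 1.25 and C10-N6 with a bond order of 1.26. The bonds between nitrogen atoms appear as N5-N1 with a bond order of 1.54 and N8-N6 with a bond order of 1.54.

Which partner gives electrons? The methyl vinyl ether has given up electron density at the transition state, and the substrate has taken up electron density at the saddle point.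

Now the energies, beginning with the height of the barrier. Barriers are counted from the separate molecules, as gas-phase electronic energy. The calculation returns a barrier of 9.2 kcal/mol for this step. One initial conformer lies behind the barrier.

And where does the step finish? The drawn product comes with a reaction energy of -21.3 kcal/mol between the separate, relaxed molecules of the two sides.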